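The bonds to be made and broken stand in the reaction as drawn, `CO[C:1](=O)[CH-:5][N+:2](C)(C)[CH2:8][C:6](C)=[CH2:4]>>CO[C:1](=O)[C@H:5]([CH2:4][C:6](C)=[CH2:8])[N:2](C)C`: C4-C5 forms and C8-N2 breaks. The step drawn here, read from left to right, is a [2,3]-sigmatropic rearrangement of an allylic sulfonium or ammonium ylide.

The reactant `[CH2:4]=[C:6](C)[CH2:8][N+:2](C)(C)[CH-:5][C:1](=O)OC` is of the ammonium kind: N2 carries a formal positive charge and the neighbouring carbon C5 a formal negative charge, both within the one molecule. N2 has four carbon substituents: two methyl groups, C5 and C8. Besides N2, C5 bears one hydrogen and the carbonyl carbon C1 of a methyl ester, and C1 holds a carbonyl oxygen and a methoxy oxygen. C8 is a methylene carbon, linked on one side to N2 and on the other to C6. C6 bears a methyl group and is joined by a double bond to C4, a terminal methylene end with two hydrogens. Read along the bonds, the reacting atoms make an open chain C5, N2, C8, C6, C4, with C5 at one end and C4 at the other.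

Joining the two ends and cutting the chain at C8-N2 also moves the alkene: C4-C6 drops to a single bond and C6-C8 rises to a double bond in the same step. In the product `[CH2:8]=[C:6](C)[CH2:4][C@@H:5]([C:1](=O)OC)[N:2](C)C`, C5 bears the new bond to the methylene carbon C4 alongside its hydrogen, the ester group and N2, and it is drawn with a defined configuration. N2 is a neutral tertiary amine nitrogen, both formal charges are gone, and the double bond now ends at the methylene carbon C8.

Barriers from the reactant at its lowest located minimum, in electronic energy, in the gas phase, on geometries optimised at B3LYP-D3(BJ)/def2-SVP. This step's barrier reads 7.5 kcal/mol at B3LYP-D3(BJ)/def2-SVP and 15.6 kcal/mol at ωB97M-V/def2-TZVP, a move by +8.1 kcal/mol. Its class, 31 steps computed alike, has a median of +6.3 kcal/mol for that change, with eight of ten from +4.0 kcal/mol to +8.8 kcal/mol: this step lies inside that span. Add the class's median to a barrier at B3LYP-D3(BJ)/def2-SVP: in eight of ten or more of these steps the sum lay within 2.5 kcal/mol of the barrier at ωB97M-V/def2-TZVP; on a next step of the class allow for as much. On this step itself 7.5 kcal/mol with the median added gives 13.8 kcal/mol, 1.8 kcal/mol from the 15.6 kcal/mol at ωB97M-V/def2-TZVP: within that allowance; without the median added the miss is 8.1 kcal/mol; this step is one of the 31 steps counted.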